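Here is a substrate worth reading from the selenium end: `COc1cccc([CH2:2][CH2:7][Se@:3](C)=[O:8])c1>>COc1cccc([CH:2]=[CH2:7])c1.C[Se:3][OH:8]`. On the left, Se3 carries a methyl group and the oxygen O8, and it is drawn with a defined configuration. Se3 is bonded to the methylene carbon C7. Next along the chain comes C2, a second methylene carbon, which holds H2 and the aryl ring. That ring has a methoxy group meta to the chain. The route from O8 back to C2 runs through Se3 and C7.

Now compare the two sides of the arrow. The H2-O8 bond forms, while the H2-C2 bond and the C7-Se3 bond break. C2-C7 rises to a double bond, and Se3-O8 drops to a single bond. The aryl ring ends up with a vinyl group, and the selenium leaves with its methyl group and with O8, which now holds the former H2.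

The step drawn here, read from left to right, is a selenoxide syn elimination.

The saddle point and the minima on both sides were optimised at B3LYP-D3(BJ)/def2-SVP in the gas phase. Each other level named here is a single point on those geometries. As a synthetic chemist, I have three questions. How high is the barrier at the level of the geometry? What do the single points give for this one saddle point? And where do the products lie at each level?

For the energies, unless the sentence names something else, read every energy as electronic energy at B3LYP-D3(BJ)/def2-SVP in the gas phase and every barrier as measured from the reactant at its lowest located minimum. The calculation finds a 20.3 kcal/mol barrier at B3LYP-D3(BJ)/def2-SVP in the gas phase, in electronic energy, above the reactant at its lowest located minimum. A first single point on those structures yields an 18.7 kcal/mol barrier at B3LYP/def2-SVP//B3LYP-D3(BJ)/def2-SVP in the gas phase, in electronic energy, above the reactant at its lowest located minimum. A second single point, this time with another basis set, yields a 22.6 kcal/mol barrier at B3LYP-D3(BJ)/6-31G(d)//B3LYP-D3(BJ)/def2-SVP in the gas phase, in electronic energy, above the reactant at its lowest located minimum.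

Now the other end of the path, the products. The step carries a reaction energy of 3.1 kcal/mol at B3LYP-D3(BJ)/def2-SVP in the gas phase, in electronic energy, between the separate, relaxed molecules of the two sides. The first single point assigns it a reaction energy of -5.0 kcal/mol at B3LYP/def2-SVP//B3LYP-D3(BJ)/def2-SVP in the gas phase, in electronic energy, between the separate, relaxed molecules of the two sides. The second single point assigns it a reaction energy of 5.8 kcal/mol at B3LYP-D3(BJ)/6-31G(d)//B3LYP-D3(BJ)/def2-SVP in the gas phase, in electronic energy, between the separate, relaxed molecules of the two sides.

That leaves the distance between the levels at the saddle point. Taking the single points in the same order, with B3LYP-D3(BJ)/def2-SVP as the reference, B3LYP/def2-SVP//B3LYP-D3(BJ)/def2-SVP gives a barrier, counted from the reactant at its lowest located minimum, that is 1.6 kcal/mol lower, in electronic energy in the gas phase. For the second single point, with B3LYP-D3(BJ)/def2-SVP as the reference, B3LYP-D3(BJ)/6-31G(d)//B3LYP-D3(BJ)/def2-SVP gives a barrier, counted from the reactant at its lowest located minimum, that is 2.3 kcal/mol higher, in electronic energy in the gas phase.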